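What barrier does the calculation give for this step, where does that barrier stand among the steps of its class, and what may be allowed for on a next step of the class? In `[O:7]=[CH2:1].C[C:4](O)([OH:6])[CH3:5]>>C[C:4](O)=[O:6].[OH:7][CH2:1][CH3:5]`, C1 of formaldehyde bears two hydrogens and a double bond to O7, and C4 of propane-2,2-diol bears the methyl carbon C5, a second methyl group, an unlabelled hydroxyl group and the hydroxyl oxygen O6. In this step a carbon-carbon bond forms, a hydrogen-oxygen bond forms, a carbon-carbon bond breaks, a hydrogen-oxygen bond breaks, a carbon-oxygen single bond becomes a double bond and a carbon-oxygen double bond becomes a single bond; the steps of its class, steps that start from two molecules, taken from a public data set and computed anew, all share this pattern of bonds between the same elements. The class takes in which changing bonds share an atom and leaves out all else in a structure; in size the members go up to 10 non-hydrogen atoms.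

O7 carries no hydrogen as drawn, O6 carries H6, and C5 carries three hydrogens. The methyl carbon C5 changes partners: C5-C4 breaks and C1-C5 forms. In the same step H6 passes from O6 to O7, so the O6-H6 bond breaks and the O7-H6 bond forms. C4-O6 rises to a double bond and C1-O7 drops to a single bond. At the saddle point the reacting atoms form a ring of six atoms: C1, O7, H6, O6, C4 and C5. The products are ethanol, in which C1 now bears the methyl carbon C5 and the hydroxyl group of O7 and the former H6, and acetic acid, in which C4 now bears a methyl group, a hydroxyl group and the double bond to O6.

Barriers from the separated molecules, in electronic energy, in the gas phase, on geometries optimised at B3LYP-D3(BJ)/def2-SVP. This step's barrier reads 51.9 kcal/mol at B3LYP-D3(BJ)/def2-SVP and 62.1 kcal/mol at ωB97M-V/def2-TZVP, a move by +10.2 kcal/mol. Its class, 119 steps computed alike, has a median of +9.9 kcal/mol for that change, with eight of ten from +7.4 kcal/mol to +12.7 kcal/mol: this step lies inside that span. The barrier at ωB97M-V/def2-TZVP of a next step computed alike is estimated by its barrier at B3LYP-D3(BJ)/def2-SVP with the class's median added, give or take 2.8 kcal/mol: the sum lay that near in eight of ten or more of the steps counted. Taken as it is, this step's barrier at B3LYP-D3(BJ)/def2-SVP misses the one at ωB97M-V/def2-TZVP by 10.2 kcal/mol; the class's median added gives a sum of 61.8 kcal/mol, 0.3 kcal/mol away: within the allowance. This step is one of the 119 steps counted.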